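`[NH:4]=[CH2:8].CN=[C:7]=[C:9]=O`

Four atoms make up the ring in which everything happens here: C8, C7, C9 and N4. Before trusting any account of this reaction, it pays to ask what the drawn structures alone settle and what they leave open.

The imine `[NH:4]=[CH2:8]` brings N4 and C8, joined by a double bond. The partner `CN=[C:7]=[C:9]=O` brings C7 and C9, cumulated carbons with a methylimino nitrogen on C7 and an oxygen on C9. The product `C/N=[C:7]1\[C:9](=O)[NH:4][CH2:8]1` is a four-membered lactam. Reading one drawing against the other gives the list of changes. C8-C7 forms. N4-C9 forms. C8-N4 drops to a single bond, and C9-C7 drops to a single bond as well. The carbonyl oxygen stays on C9 and the exocyclic imine nitrogen stays on C7.

That is all the drawings tell. What remains open? How high is the climb? Where on the path does the transition state lie? How far apart do the atoms of the two new bonds stand at the top, and how much bonding is there between them? Do the bond changes come in one stage or in several?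

Each answer needs a convention stated beforehand. For energies: unless something else is named, an energy here is an electronic energy at B3LYP-D3(BJ)/def2-SVP in the gas phase, and a barrier is counted from the complex of the two partners. For bonding: the bond orders are of Wiberg's kind, in the IAO basis.

Start at the reactant end and look at the two gaps across which the ring has to close, from C8 to C7 and from N4 to C9. In the computed path, 1% into the stretch of the path in which the bonds change, the electronic energy at B3LYP-D3(BJ)/def2-SVP in the gas phase stands at 7.1 kcal/mol above the complex of the two partners; C8-C7 is 2.53 Å long (bond order 0.08), N4-C9 is 2.48 Å long (0.09).

What has to be known next is the location of the top. According to the calculation, the transition state lies at 33% of the stretch of the path in which the bonds change. The same two distances and their bond orders are the things to inspect there, along with the energy: 33% into the stretch of the path in which the bonds change, the electronic energy at B3LYP-D3(BJ)/def2-SVP in the gas phase stands at 11.9 kcal/mol above the complex of the two partners; C8-C7 is 2.20 Å long (bond order 0.28), N4-C9 is 2.09 Å long (0.30).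

A position on the path is one measure; the progress of the bonds themselves is another, and a sceptic asks for it separately. On that count, judged by how far the bond changes have come, the transition state is early.

Then comes the question of the shape of the path. The computed answer is that along the path the bonds change in one stage. For each new bond one can also ask where its own midpoint lies. For the carbon-carbon bond, C8-C7 reaches half of its change at 48% of the stretch of the path in which the bonds change. For the nitrogen-carbon bond, N4-C9 reaches half of its change at 55% of that stretch.

Last, how much weight can the height of the climb bear? The path's own level yields a barrier of 11.9 kcal/mol in electronic energy above the complex of the two partners at B3LYP-D3(BJ)/def2-SVP in the gas phase. A single-point check on the same geometries returns a barrier of 11.8 kcal/mol in electronic energy above the complex of the two partners at ωB97M-V/def2-TZVP//B3LYP-D3(BJ)/def2-SVP in the gas phase.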